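In `c1cncc(/[CH:8]=[CH:6]\[CH2:2][SiH3:4])c1>>c1cncc([C@@H:8]([SiH3:4])[CH:6]=[CH2:2])c1`, the bond Si4-C8 has to be made and the bond Si4-C2 has to be broken. As drawn, from left to right, this step is a 1,3-silyl shift of an allylsilane. The reactant consists of a pyridine ring and a three-carbon side chain that ends in a silyl group. The ring holds five carbons and one nitrogen, and the carbon bearing the chain is separated from the nitrogen by one ring carbon. The chain starts at C8, which is bonded to that ring carbon and carries one hydrogen. C8 is doubly bonded to C6, which carries one hydrogen and is singly bonded to C2. C2 is a methylene carbon with two hydrogens, and its fourth bond goes to Si4. Si4 carries three hydrogens, and C2 is its only carbon neighbour. Across the double bond C6-C8, the ring and C2 are drawn cis. The reactant has no stereocentre. C8 and C2 are the two ends of the three-carbon unit and C6 stands between them, so Si4 changes its carbon partner from one end of that unit to the other. The ring and its nitrogen take no part in any bond that changes, and every hydrogen stays on its atom. In the product, C2-C6 rises to a double bond and C6-C8 drops to a single bond. C2 is now the terminal methylene of a vinyl group, and C8 bears the silyl group, the ring, the vinyl group and one hydrogen. C8 is a stereocentre in the product, drawn as one enantiomer. On geometries from B3LYP-D3(BJ)/def2-SVP throughout: electronic energies in the gas phase, with barriers from the reactant at its lowest located minimum. This step's barrier reads 49.7 kcal/mol at B3LYP/def2-SVP and 48.7 kcal/mol at B3LYP-D3(BJ)/def2-SVP, a move by -1.0 kcal/mol. For that change the class's median is -1.6 kcal/mol over 138 steps computed alike; eight of ten lie between -2.6 kcal/mol and -0.4 kcal/mol; this step lies inside that span. What to allow for on a next step of this class computed alike: 1.2 kcal/mol around the barrier at B3LYP/def2-SVP with the class's median added, as in eight of ten or more of these steps. This step's own sum, 48.1 kcal/mol, misses its barrier at B3LYP-D3(BJ)/def2-SVP by 0.6 kcal/mol: within the allowance; taken as it is, the barrier at B3LYP/def2-SVP misses that at B3LYP-D3(BJ)/def2-SVP by 1.0 kcal/mol; this step is itself among the 138 steps counted.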